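`C[S@@:3]([CH2:5][CH3:2])=[N:8]S(=O)(=O)c1ccco1`

Sulfur S3 in this molecule carries three groups: a methyl group, an ethyl group attached through C5, and N8, drawn with a double bond to S3. N8 also bears a sulfonyl group, whose sulfur is attached to a furan ring. At the far end of the ethyl group stands C2, which holds H2, and the chain H2, C2, C5, S3, N8 links the hydrogen to the nitrogen through five atoms. The reaction as drawn is `C[S@@:3]([CH2:5][CH3:2])=[N:8]S(=O)(=O)c1ccco1>>[CH2:2]=[CH2:5].C[S:3][NH:8]S(=O)(=O)c1ccco1`. The step drawn here, read from left to right, is a syn elimination of a sulfilimine over five centres, the nitrogen taking the beta hydrogen, giving an alkene and a sulfenamide. Comparing the two sides, H2-N8 forms, while H2-C2 and C5-S3 break. S3-N8 drops to a single bond, and C2-C5 rises to a double bond in `[CH2:2]=[CH2:5]`. In the other product, `C[S:3][NH:8]S(=O)(=O)c1ccco1`, S3 keeps its methyl group and N8, and N8 now holds the former H2 beside the sulfonyl group.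

The saddle point of this step and the minima on both sides were optimised at B3LYP-D3(BJ)/def2-SVP, and each further level is a single point on those geometries. Two questions are open. How high is the saddle point at each level, and what sign does the reaction energy take at each?

Throughout, the level is B3LYP-D3(BJ)/def2-SVP in the gas phase and the energies are given in electronic energy, unless something else is named; a barrier is counted from the reactant at its lowest located minimum. For the level of the optimisation, the calculation finds a barrier above the reactant at its lowest located minimum, in electronic energy at B3LYP-D3(BJ)/def2-SVP in the gas phase that comes to 23.0 kcal/mol. The balance of the step comes out as a reaction energy between the separate, relaxed molecules of the two sides, in electronic energy at B3LYP-D3(BJ)/def2-SVP in the gas phase that comes to 0.7 kcal/mol.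

The next level keeps the basis set and leaves the dispersion term out. Its single point yields a barrier above the reactant at its lowest located minimum, in electronic energy at B3LYP/def2-SVP//B3LYP-D3(BJ)/def2-SVP in the gas phase that comes to 22.8 kcal/mol. The overall balance then stands at a reaction energy between the separate, relaxed molecules of the two sides, in electronic energy at B3LYP/def2-SVP//B3LYP-D3(BJ)/def2-SVP in the gas phase that comes to -5.6 kcal/mol. At B3LYP-D3(BJ)/def2-SVP, in electronic energy, the D3(BJ) dispersion term moves the barrier, counted from the reactant at its lowest located minimum, by 0.2 kcal/mol, which counts as about the same.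

The third level brings another functional and another basis set. Here the saddle point lies at a barrier above the reactant at its lowest located minimum, in electronic energy at M06-2X/6-31G(d)//B3LYP-D3(BJ)/def2-SVP in the gas phase that comes to 30.3 kcal/mol. The overall balance is a reaction energy between the separate, relaxed molecules of the two sides, in electronic energy at M06-2X/6-31G(d)//B3LYP-D3(BJ)/def2-SVP in the gas phase that comes to 3.4 kcal/mol. Going from B3LYP-D3(BJ)/def2-SVP to M06-2X/6-31G(d)//B3LYP-D3(BJ)/def2-SVP, in electronic energy in the gas phase, raises the barrier, counted from the reactant at its lowest located minimum, by 7.3 kcal/mol.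

The fourth level changes both once more. Its single point on the saddle point yields a barrier above the reactant at its lowest located minimum, in electronic energy at ωB97X-D/def2-TZVP//B3LYP-D3(BJ)/def2-SVP in the gas phase that comes to 33.5 kcal/mol. For the overall balance there is a reaction energy between the separate, relaxed molecules of the two sides, in electronic energy at ωB97X-D/def2-TZVP//B3LYP-D3(BJ)/def2-SVP in the gas phase that comes to 5.4 kcal/mol. Going from B3LYP-D3(BJ)/def2-SVP to ωB97X-D/def2-TZVP//B3LYP-D3(BJ)/def2-SVP, in electronic energy in the gas phase, raises the barrier, counted from the reactant at its lowest located minimum, by 10.5 kcal/mol.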